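`C[C@@H:4]([CH:5]=O)[NH:2][NH:7]N`

What does this step do to a carbon that bears a formyl group and a chain of three nitrogens?

C4 carries a methyl group, one hydrogen, the formyl carbon C5 and the nitrogen N2, and it is a stereocentre as drawn: `C[C@@H:4]([CH:5]=O)[NH:2][NH:7]N>>[H]/[N:2]=[CH:4]/C.N[NH:7][CH:5]=O`. Next to C4 stands C5, the carbon of an aldehyde, with its oxygen and its hydrogen. N2 bears one hydrogen and is bonded to N7, the middle nitrogen of the chain. N7 bears one hydrogen and carries the terminal amino group. The reactant, `C[C@@H:4]([CH:5]=O)[NH:2][NH:7]N`, is a single open chain with a branch at C4, and it holds no ring.

The steps of its class are taken from two public data sets and computed anew: those in which the same pattern of bonds between the same elements forms, breaks and changes in order.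

Here the four reacting atoms are two carbons, C4 and C5, and two nitrogens, N2 and N7. One molecule gives two in this step: two bonds break, one bond forms, and one further bond changes its order. C4-C5 breaks, which parts the formyl carbon from C4. N2-N7 breaks, which parts N2 from the other two nitrogens. C4-N2 rises to a double bond, and the molecule that results, `[H]/[N:2]=[CH:4]/C`, is an imine in which C4 bears the methyl group and one hydrogen, and N2 bears one hydrogen. N7-C5 forms, and the second product, `N[NH:7][CH:5]=O`, has the formyl group on N7, next to the terminal amino group. No bond to hydrogen changes in this step, and the oxygen stays on C5. At the saddle point C4, N2, N7 and C5 form a ring of four atoms.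

The geometries come from B3LYP-D3(BJ)/def2-SVP; the barriers, electronic energies in the gas phase, count from the minimum at the reactant end of the path.

54.0 kcal/mol at B3LYP/def2-SVP, 53.4 kcal/mol at B3LYP-D3(BJ)/def2-SVP: this step's barrier moves by -0.6 kcal/mol between the two.

For that change the class's median is -0.7 kcal/mol over 48 steps computed alike; eight of ten lie between -1.4 kcal/mol and 0.0 kcal/mol; this step lies inside that span.

What to allow for on a next step of this class computed alike: 0.7 kcal/mol around the barrier at B3LYP/def2-SVP with the class's median added, as in eight of ten or more of these steps.

On this step itself 54.0 kcal/mol with the median added gives 53.3 kcal/mol, 0.1 kcal/mol from the 53.4 kcal/mol at B3LYP-D3(BJ)/def2-SVP: within that allowance; with nothing added the two barriers lie 0.6 kcal/mol apart; this step is itself among the 48 steps counted.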